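`C[C:9]1=[CH:4][CH:6]1[N:5](O)O`

How high is the barrier when the nitrogen group on this small ring passes to the next ring carbon?

Start with the groups as drawn: C9 carries a methyl group, C4 a single hydrogen, and C6 a hydrogen and the nitrogen N5, which bears two hydroxyl groups: `C[C:9]1=[CH:4][CH:6]1[N:5](O)O>>C[C:9]1([N:5](O)O)[CH:4]=[CH:6]1`. In this step a carbon-nitrogen bond forms, a carbon-nitrogen bond breaks, a carbon-carbon single bond becomes a double bond and a carbon-carbon double bond becomes a single bond; the steps of its class, steps that start from one molecule, taken from two public data sets and computed anew, all share this pattern of bonds between the same elements. For the class it counts which bonds change and which of them share an atom, nothing else in the molecule; no member has more than 9 non-hydrogen atoms.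

The reactant is a cyclopropene. Its three-membered ring is made of C9, C4 and C6, with the double bond between C9 and C4, and C6 is the saturated ring carbon. C9 and C6 are ring neighbours, and the reacting atoms are these three ring carbons and N5. Both molecules contain the same atoms, so the step is an isomerisation of one molecule, with no partner coming in. N5 is the one atom that changes its carbon: C6-N5 breaks and N5-C9 forms. The ring bonds change in the same step: C9-C4 drops to a single bond and C6-C4 rises to a double bond. The product is a cyclopropene with its double bond between C4 and C6, and with C9 as the saturated ring carbon, bearing the methyl group and N5, while C4 and C6 each bear one hydrogen.

Measured from the minimum at the reactant end of the path, the two barriers share one level, B3LYP-D3(BJ)/def2-SVP in the gas phase, which also gave geometries and harmonic frequencies; in this class one molecule passes through the saddle point. Vibrations keep half a quantum each even at absolute zero: the zero-point energy; its change on the way to the saddle point goes into the barrier. A correction of -2.6 kcal/mol leads from this step's barrier of 59.1 kcal/mol in electronic energy to 56.5 kcal/mol with zero-point energy. 165 of this class's steps give a median correction of -1.8 kcal/mol; their middle four fifths span -2.9 kcal/mol to -1.1 kcal/mol; the step told here lies inside that range. With only the electronic barrier of a further step in hand: take off 1.8 kcal/mol, keep 1.1 kcal/mol as margin; at least four of five counted steps lay inside. On this step the rule predicts 57.3 kcal/mol, the calculation finds 56.5 kcal/mol, 0.8 kcal/mol away, inside the margin.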